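Start with the groups at the reacting atoms, and read them off the reaction as drawn: `Clc1cccc([C:2](=[CH2:5])[N-:7][N+:3]#[C:6]c2ccccc2)c1>>Clc1cccc([C:2]2=[N:7][N:3]=[C:6](c3ccccc3)[CH2:5]2)c1`. As drawn, from left to right, this step is a 1,5-electrocyclisation of an N-vinyl nitrile imine. What sits where in the reactant? C2 carries an aryl ring with a chlorine at the meta position, and it is double-bonded to C5, a methylene end with two hydrogens and no other substituent. C2 also carries N7, the atom that joins the vinyl unit to the rest of the chain. N7 bears the formal negative charge and is bonded to N3, which bears the formal positive charge. N3 is triple-bonded to C6, and C6 carries a plain phenyl ring. Trace the chain and you have five atoms in a row: C5, C2, N7, N3, C6. Which are the ends? C5 and C6, the methylene carbon at one end and the phenyl-bearing carbon at the other. Now go through the bonds. C6-C5 forms, and it is the one new bond in this step; nothing breaks. N7-C2 rises to a double bond. C2-C5 drops to a single bond. C6-N3 is drawn triple on the left and double on the right. What is new in the product? It has a five-membered ring with two neighbouring nitrogen atoms. C5 is now a ring methylene, still with its two hydrogens, and both formal charges are gone. The aryl ring stays on C2 and the phenyl ring on C6. On geometries from B3LYP-D3(BJ)/def2-SVP throughout: electronic energies in the gas phase, with barriers from the reactant at its lowest located minimum. This step's barrier reads 17.9 kcal/mol at M06-2X/def2-TZVP and 12.9 kcal/mol at ωB97M-V/def2-TZVP, a move by -5.0 kcal/mol. Among the 100 steps of its class computed alike the median move is -4.1 kcal/mol; between -5.1 kcal/mol and -3.7 kcal/mol lie eight of ten: this step lies inside that span. What to allow for on a next step of this class computed alike: 1.0 kcal/mol around the barrier at M06-2X/def2-TZVP with the class's median added, as in eight of ten or more of these steps. This step's own sum, 13.8 kcal/mol, misses its barrier at ωB97M-V/def2-TZVP by 0.9 kcal/mol: within the allowance; taken as it is, the barrier at M06-2X/def2-TZVP misses that at ωB97M-V/def2-TZVP by 5.0 kcal/mol; this step is one of the 100 steps counted.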